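Which six atoms make up the ring in which the bonds change? The step as drawn is `CS(=O)(=O)[C:4]([CH:7]=[CH2:8])=[CH2:9].CCC[CH:5]=[O:2]>>CCC[C@H:5]1[CH2:8][CH:7]=[C:4](S(C)(=O)=O)[CH2:9][O:2]1`.

The step drawn here, read from left to right, is a hetero-Diels-Alder reaction of a diene with a heterodienophile.

Which atoms belong to that ring? The diene `[CH2:8]=[CH:7][C:4](=[CH2:9])S(C)(=O)=O` has C9 and C8 as its two ends, with C4 and C7 between them, and C4 carries the methylsulfonyl group. The heterodienophile `CCC[CH:5]=[O:2]` offers C5 and O2, and C5 carries the propyl group. At the saddle point the reacting atoms form a ring of six atoms, running from C4 through C7, C8, C5, O2 and C9 and back to C4. This transition state is exo, with propyl as the reference group.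

What happens to the bonds of this ring? C8-C5 forms, and C9-O2 forms. C7-C4 rises to a double bond. C8-C7, C4-C9 and C5-O2 each drop to a single bond.

On which structures do the energies rest? The saddle point and the minima on both sides were optimised at B3LYP-D3(BJ)/def2-SVP. Every other level in this account is a single point on those structures. How high is the barrier, then, and how far does the number differ from level to level? What becomes of the reaction energy?

A barrier needs its convention stated: here the level is B3LYP-D3(BJ)/def2-SVP in the gas phase, energies are told in electronic energy and a barrier is measured from the separated molecules, save where something else is named.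

What does each change of level do to the barrier? Two of the other levels share a basis set, and they come first. From B3LYP-D3(BJ)/def2-SVP to B3LYP/6-31G(d)//B3LYP-D3(BJ)/def2-SVP the barrier, counted from the separated molecules, rises by 6.7 kcal/mol; both barriers are in electronic energy in the gas phase. Keeping that basis set and changing the functional, from B3LYP-D3(BJ)/def2-SVP to M06-2X/6-31G(d)//B3LYP-D3(BJ)/def2-SVP the barrier, counted from the separated molecules, rises by 1.7 kcal/mol; both barriers are in electronic energy in the gas phase.

The remaining two levels share a functional and differ in basis set. From B3LYP-D3(BJ)/def2-SVP to ωB97X-D/6-311+G(d,p)//B3LYP-D3(BJ)/def2-SVP the barrier, counted from the separated molecules, rises by 5.4 kcal/mol; both barriers are in electronic energy in the gas phase. With the other basis set, from B3LYP-D3(BJ)/def2-SVP to ωB97X-D/def2-TZVP//B3LYP-D3(BJ)/def2-SVP the barrier, counted from the separated molecules, rises by 6.4 kcal/mol; both barriers are in electronic energy in the gas phase.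

What, then, are the barriers themselves? The optimisation's own level has a barrier of 18.5 kcal/mol in electronic energy above the separated molecules at B3LYP-D3(BJ)/def2-SVP in the gas phase. The first single point yields a barrier of 25.2 kcal/mol in electronic energy above the separated molecules at B3LYP/6-31G(d)//B3LYP-D3(BJ)/def2-SVP in the gas phase. Next in the same order stands a barrier of 20.2 kcal/mol in electronic energy above the separated molecules at M06-2X/6-31G(d)//B3LYP-D3(BJ)/def2-SVP in the gas phase. The third single point yields a barrier of 23.9 kcal/mol in electronic energy above the separated molecules at ωB97X-D/6-311+G(d,p)//B3LYP-D3(BJ)/def2-SVP in the gas phase. The fourth brings a barrier of 24.9 kcal/mol in electronic energy above the separated molecules at ωB97X-D/def2-TZVP//B3LYP-D3(BJ)/def2-SVP in the gas phase.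

Which reaction energy belongs to each level, taken in that same order? The optimisation's own level assigns the step a reaction energy that comes to -28.7 kcal/mol in electronic energy between the separate, relaxed molecules of the two sides at B3LYP-D3(BJ)/def2-SVP in the gas phase. The first single point assigns it a reaction energy that comes to -23.9 kcal/mol in electronic energy between the separate, relaxed molecules of the two sides at B3LYP/6-31G(d)//B3LYP-D3(BJ)/def2-SVP in the gas phase. For the second, the step carries a reaction energy that comes to -35.1 kcal/mol in electronic energy between the separate, relaxed molecules of the two sides at M06-2X/6-31G(d)//B3LYP-D3(BJ)/def2-SVP in the gas phase. The third single point assigns a reaction energy that comes to -29.8 kcal/mol in electronic energy between the separate, relaxed molecules of the two sides at ωB97X-D/6-311+G(d,p)//B3LYP-D3(BJ)/def2-SVP in the gas phase. The series closes with a reaction energy that comes to -29.4 kcal/mol in electronic energy between the separate, relaxed molecules of the two sides at ωB97X-D/def2-TZVP//B3LYP-D3(BJ)/def2-SVP in the gas phase.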